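`C[Se@@:6](=[O:5])[CH2:4]/[CH:2]=[CH:9]/c1ccccc1Cl>>C[Se:6][O:5][C@H:9](c1ccccc1Cl)[CH:2]=[CH2:4]`

`C/[CH:9]=[CH:2]/[CH2:4][Se@:6](C)=[O:5]>>C[C@@H:9]([CH:2]=[CH2:4])[O:5][Se:6]C`

The two reactions shown share their class: either one, taken from left to right as drawn, is a [2,3]-sigmatropic rearrangement of an allylic sulfoxide or selenoxide (the Mislow-Evans type).

The 2-chlorophenyl member and the methyl member differ in one group, the one on C9: a 2-chlorophenyl ring in the former, a methyl group in the latter. On the left-hand side of each reaction stands an allylic selenoxide: Se6 carries a methyl group, O5 by a double bond, and the methylene carbon C4; C4 is joined to C2, and C2 is double-bonded to C9. On the right-hand side, Se6 has its methyl group and O5 as its two neighbours, and O5 is joined to C9. C9 there bears one hydrogen, the varied group and C2, and C4 is a terminal methylene carbon on C2. For both members, the right-hand side has the new bond C9-O5, and C4-Se6 is lost. C2-C4 rises to a double bond, while C9-C2 and Se6-O5 each drop to a single bond. The varied group is bonded directly to C9, an atom whose bonds change: on the left-hand side C9 is a carbon of the double bond, on the right-hand side the carbon that carries O5. In the 2-chlorophenyl member the chlorine stands further off, on the ring carbon next to the one bonded to C9.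

Either member's reaction energy is a difference between the reactant and the product, each at its lowest located minimum: right-hand side less left-hand side; reactants and products keep the structures optimised at B3LYP-D3(BJ)/def2-SVP, where their harmonic frequencies are computed as well; reaction energies are ranked with their signs, the more negative being the lower, and not ranked at 1.0 kcal/mol or less apart; what is compared throughout is the reaction energy at B3LYP-D3(BJ)/def2-SVP in the gas phase; in the free energies the temperature is 298.15 K and each molecule is an ideal gas at 1 atm. The 2-chlorophenyl member's reaction energy in electronic energy amounts to -15.9 kcal/mol, the methyl member's to -17.6 kcal/mol; the methyl member's reaction energy is the lower of the two, by 1.7 kcal/mol. For the reaction energy in free energy the calculation returns -15.5 kcal/mol for the 2-chlorophenyl member and -17.0 kcal/mol for the methyl member; the two differ by 1.5 kcal/mol, with the methyl member the lower. The methyl member's reaction energy less the 2-chlorophenyl member's equals the energy of an exchange on paper, in which the methyl member's reaction runs forwards and the 2-chlorophenyl member's backwards. From electronic energy to free energy, +0.4 kcal/mol is the shift of the 2-chlorophenyl member's reaction energy and +0.6 kcal/mol that of the methyl member's; the difference reads -1.7 kcal/mol in electronic energy and -1.5 kcal/mol in free energy and so changes by 0.2 kcal/mol. Within the class (66 counted pairs from 59 reactions), a reaction energy shifts by 0.5 kcal/mol in the median, a difference by 0.5 kcal/mol (sizes only); eight in ten differences change by 0.9 kcal/mol at most; a lower member is named in electronic energy in 39 pairs; in free energy that member stays lower in 33, gives way in none, and the call is too close in 6; this pair was itself counted for the class. If a further pair from the class is to be judged, the difference in electronic energy serves as the estimate in free energy, to within 0.9 kcal/mol eight times out of ten; the ranking is kept in 33 of 39 ranked pairs; for a single reaction energy the median shift, 0.5 kcal/mol, is not above the 0.5 kcal/mol by which a difference changes; the counts compare one setting with the other and give no verdict on the harmonic treatment. Held against that rule, this pair's difference changes by 0.2 kcal/mol, within the rule's 0.9 kcal/mol; the methyl member stays the lower member, in electronic energy and in free energy.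

How often such an estimate holds was counted on some computed cases of the class; for further cases it may hold less often.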